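Bonds to make and break in `CC(C)(c1cc(F)cc(F)c1)[C:7]#[CH:3].C[S:1][OH:5]>>CC(C)(c1cc(F)cc(F)c1)[C:7](=[CH2:3])[S@:1](C)=[O:5]`: C3-H5 forms, C7-S1 forms, O5-H5 breaks. As drawn, from left to right, this step is a syn addition of a sulfenic acid to an alkyne over five centres, giving the vinyl sulfoxide.

The alkyne, `[CH:3]#[C:7]C(C)(C)c1cc(F)cc(F)c1`, is terminal. C3 is its end carbon and carries one hydrogen; C7 is the inner carbon and carries none. C7 is attached to a carbon bearing two methyl groups and a phenyl ring, and that ring has a fluorine at each of its two meta positions. The other molecule, `C[S:1][OH:5]`, is the sulfenic acid: S1 carries a methyl group and O5, and O5 carries H5. H5 passes from O5 to C3, and S1 takes C7 as a new partner. The product is `[CH2:3]=[C:7]([S@:1](C)=[O:5])C(C)(C)c1cc(F)cc(F)c1`. C3 is now a methylene end with two hydrogens, the former H5 and its original one. C7 bears S1 and the carbon with the two methyl groups, which puts both substituents on the inner alkene carbon. C3-C7, a triple bond in the alkyne, is a double bond in the product. The sulfur-oxygen link, single in the acid, is drawn double in the sulfoxide. S1 now has three different substituents, the methyl group, O5 and C7, and the product is drawn with one defined configuration at that sulfur.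

Every barrier is taken from the separated molecules; one level serves throughout, B3LYP-D3(BJ)/def2-SVP, and the energies are electronic; the structures are the gas-phase ones throughout, and a solvent model is laid on them in single-point calculations. In the gas phase this step's barrier is 4.0 kcal/mol; in a conductor-like polarizable continuum model of acetonitrile it is 7.0 kcal/mol; that makes a shift of +3.0 kcal/mol. With 338 steps of this class counted, a median shift of +3.0 kcal/mol is found, and a span of +2.3 kcal/mol to +3.7 kcal/mol for eight of ten; this step, itself counted, lies within that span. Turning to a further step of this class, add 3.0 kcal/mol to its barrier in the gas phase to estimate the one in the conductor-like model of acetonitrile; the margin that goes with the estimate is 0.7 kcal/mol (so far does the span reach from its median); the margin takes up the spread of the shift: how near a continuum model comes to a real solvent is another matter. For the step at hand, 4.0 kcal/mol plus 3.0 kcal/mol gives 7.0 kcal/mol, the very value computed in the conductor-like model of acetonitrile, to the tenth; had nothing been added, 3.0 kcal/mol would lie between the two.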